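What can be read off the drawing before any number is asked for? The reactant is `C/C(O)=C(/N)C(N)=O`, with labels `C/[C:3](O)=[C:6](/N)[C:2](=[O:7])[NH2:1]`. C3 carries a methyl group and a hydroxyl group and is drawn with a double bond to C6. C6 carries an amino group and is joined to C2. C2 is the carbon of a primary amide, with O7 and N1 on it. The product is `C[C:3]([NH2:1])(O)[C:6](N)=[C:2]=[O:7]`. The amino group N1 has moved across the carbon chain. C3-N1 forms. C2-N1 breaks. C6-C3 drops to a single bond and C2-C6 rises to a double bond, so that C2 ends as the middle atom of a cumulated unit with C6 and O7. The reacting atoms N1, C2, C6 and C3 close a ring of four atoms at the transition state.

What would one guess from this alone? The forecaster reasoned that a ring of four atoms gives the migrating nitrogen poor overlap, and it expected a costly shift. The forecaster thought that the amino group on C6 would help N1 to leave C2 but would make C3 a poor target for it. The forecaster judged that the product should lie above the conjugated reactant, so it expected a transition state close to the product end. The forecaster assumed that the amide conjugation would have to be given up for N1 to reach C3, so the breaking bond was expected to go ahead of the forming one. The two changes were still expected to pass through a single transition state without a pause.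

To test any of this, a convention is needed: unless something else is named, an energy here is an electronic energy at B3LYP-D3(BJ)/def2-SVP in the gas phase, and a barrier is counted from the minimum at the reactant end of the path. A second one is needed for the bonds: charges are IAO charges and bond orders are Wiberg bond orders in the IAO basis.

Where do N1 and its two carbon partners stand at the start of the stretch? The calculation gives a clear marker: at 2% of the stretch of the path in which the bonds change the electronic energy at B3LYP-D3(BJ)/def2-SVP in the gas phase is 28.7 kcal/mol above the minimum at the reactant end of the path, with C3-N1 at 2.53 Å (bond order 0.04), C2-N1 at 1.42 Å (1.07).

The next thing to look at is the top of the profile, and again the distance from N1 to each carbon. According to the calculation, at 45% of that stretch the energy is 53.5 kcal/mol, with C3-N1 at 1.90 Å (bond order 0.50), C2-N1 at 1.55 Å (0.81). The position on the path is then settled: the transition state lies at 45% of the stretch of the path in which the bonds change. On that question, the blind forecast that the transition state would be late does not hold: judged by how far the bond changes have come, the transition state is early.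

How high is the climb? The calculation gives a barrier of 53.5 kcal/mol in electronic energy above the minimum at the reactant end of the path at B3LYP-D3(BJ)/def2-SVP in the gas phase. A second functional on the same geometry gives a barrier of 52.2 kcal/mol in electronic energy above the minimum at the reactant end of the path at ωB97M-V/def2-TZVP//B3LYP-D3(BJ)/def2-SVP in the gas phase. On the height, the blind forecast of 43.0 kcal/mol for the barrier in electronic energy above the minimum at the reactant end of the path at B3LYP-D3(BJ)/def2-SVP in the gas phase came out 10.5 kcal/mol too low.

How far along does each bond to N1 reach its midpoint? For the forming bond, C3-N1 is half changed at 46% of the stretch of the path in which the bonds change. For the breaking bond, C2-N1 is half changed at 62% of that stretch. On the sequence, the blind forecast that C2-N1 would change before C3-N1 along the path has the numbers leaning against it: they put C3-N1 ahead, though not by enough on every measure for a firm call.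

Is there any pause along the way? On the shape of the path, the forecast that the path would run in one stage holds: along the path the bonds change in one stage.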